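In `C/[N:3]=[N+:2](\C)[N-:9]c1ccc(F)cc1` a chain of three nitrogen atoms runs N3, N2, N9: a methyl group sits on the terminal atom N3, a second methyl group on the middle atom N2, and a fluorophenyl group, its fluorine para to the ring carbon bonded to nitrogen, on the other terminal atom N9. N3 is drawn double-bonded to N2, N2 carries a formal positive charge and N9 a formal negative charge. In `Br[C:1]#[CH:5]` bromine sits on C1 and hydrogen on C5, the two carbons joined by a triple bond. The reaction as drawn is `C/[N:3]=[N+:2](\C)[N-:9]c1ccc(F)cc1.Br[C:1]#[CH:5]>>C[N:3]1[N:2](C)[N:9](c2ccc(F)cc2)[C:1](Br)=[CH:5]1`. As drawn, from left to right, this step is a 1,3-dipolar cycloaddition of an azimine to an alkyne. Two bonds form: N3-C5 joins the methyl-bearing end of the nitrogen chain to the hydrogen-bearing carbon, and N9-C1 joins the fluorophenyl-bearing end to the bromine-bearing carbon. N3-N2 drops to a single bond. C1-C5 is drawn as a double bond in the product, and the product is drawn with no formal charge on any atom. The product `C[N:3]1[CH:5]=[C:1](Br)[N:9](c2ccc(F)cc2)[N:2]1C` is a five-membered ring of three nitrogen atoms and two carbon atoms, in the sequence N3, N2, N9, C1, C5. Bromine on C1 and the fluorophenyl group on N9 stand on neighbouring ring atoms. The geometries are those optimised in the gas phase, and a solvent model enters by single-point energies on them; the zero of every barrier is the separated molecules; all barriers rest on electronic energies from B3LYP-D3(BJ)/def2-SVP. This step has a barrier of 13.0 kcal/mol in a conductor-like polarizable continuum model of acetonitrile and one of 11.7 kcal/mol in the SMD (solvation model based on density) continuum model of acetonitrile: a change of -1.3 kcal/mol. Looking at all 418 counted steps of this class, the shift of the barrier has -1.0 kcal/mol as its median and -1.5 kcal/mol to -0.5 kcal/mol as the span of eight in ten; this step, itself counted, lies within that span. If a further step of this class is in question, the class's rule gives that step's barrier in the SMD model of acetonitrile as the one in the conductor-like model of acetonitrile less 1.0 kcal/mol, the margin being 0.5 kcal/mol (so far does the span reach from its median); the margin is as wide as the shift scatters in the class and says nothing of a model's accuracy. This step's barrier by the rule is 13.0 kcal/mol less 1.0 kcal/mol, which is 12.0 kcal/mol; in the SMD model of acetonitrile the calculation finds 11.7 kcal/mol; the two lie 0.3 kcal/mol apart, inside the margin; had nothing been taken off, 1.3 kcal/mol would lie between the two.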